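Student: When isobutyraldehyde and formic acid close up into a ring in one step, which bonds move, in what order, and how high is the hill?

Let us read the drawn structures before anything else. The aldehyde is `C[CH:6](C)[CH:2]=[O:5]`. Its carbon C6 carries two methyl groups and the hydrogen H6, and it sits next to the aldehyde carbon C2, which is doubly bonded to O5. The acid is `O[CH:1]=[O:3]`. Its carbon C1 bears a hydroxyl group and the carbonyl oxygen O3. The product is `C[C:6]1(C)[O:3][CH:1](O)[O:5][CH2:2]1`, a ring of five atoms as drawn, in which C1 keeps its hydroxyl group and stands between the two oxygens.

Now the bookkeeping. C6-H6 breaks, and C2-H6 forms, so the hydrogen moves to the neighbouring carbon. C6-O3 forms and C1-O5 forms, and these two links join the partners. C1-O3 drops to a single bond, and C2-O5 drops to a single bond. At the saddle point the reacting atoms form a ring of six atoms.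

What would one say from the structures alone? A forecaster reasoned that the shift of the hydrogen as a hydride should be the demanding part. It reasoned that this shift would leave C6 short of electrons and would push negative charge onto O5. The forecaster thought that the two methyl groups would steady the positive character at C6, and that O3 would be drawn there for that reason. It reasoned that O5 would then attack C1. The forecaster concluded that the hydrogen would move before the carbon-oxygen links close, so that C2-H6 would change before C6-O3. With no catalyst at hand and a carbon-hydrogen bond to break, the forecaster expected a very high barrier. It expected the transition state to be central on the path. The forecaster pictured a single saddle, yet it expected the path to run in two stages, the hydrogen shift and then the ring closure.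

Now we walk the path. Two conventions come in here: bond orders are Wiberg bond orders in the IAO basis, and what follows is electronic energy at B3LYP-D3(BJ)/def2-SVP in the gas phase wherever nothing else is named, with each barrier counted from the complex of the two partners.

Look at where H6 stands between its two carbons, and at the two gaps between carbon and oxygen: 27% into the stretch of the path in which the bonds change, the electronic energy at B3LYP-D3(BJ)/def2-SVP in the gas phase stands at 59.3 kcal/mol above the complex of the two partners; C2-H6 is 1.26 Å long (bond order 0.52), C6-O3 is 2.33 Å long (0.09), C1-O5 is 2.22 Å long (0.14), C6-H6 is 1.55 Å long (0.34).

Where is the top? In the calculation, the transition state lies at 36% of the stretch of the path in which the bonds change. The climb to it comes out as a 61.5 kcal/mol barrier in electronic energy above the complex of the two partners at B3LYP-D3(BJ)/def2-SVP in the gas phase. A single-point energy on the same geometry yields a 62.3 kcal/mol barrier in electronic energy above the complex of the two partners at ωB97M-V/def2-TZVP//B3LYP-D3(BJ)/def2-SVP in the gas phase. On the height, the blind forecast of 58.0 kcal/mol for the barrier in electronic energy above the complex of the two partners at B3LYP-D3(BJ)/def2-SVP in the gas phase lies 3.5 kcal/mol under the calculated value.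

Beyond the top, keep your eye on the same four distances, above all on the two contacts of the oxygens: 48% into the stretch of the path in which the bonds change, the electronic energy at B3LYP-D3(BJ)/def2-SVP in the gas phase stands at 59.5 kcal/mol above the complex of the two partners; C2-H6 is 1.14 Å long (bond order 0.81), C6-O3 is 2.15 Å long (0.29), C1-O5 is 2.04 Å long (0.35), C6-H6 is 1.94 Å long (0.08).

For the two bonds to hydrogen, along the path C6-H6 and C2-H6 change together. The midpoints locate them: C2-H6 reaches half of its change at 25% of the stretch of the path in which the bonds change, while C6-O3 reaches half of its change at 62% of that stretch. As for the other closing link, C1-O5 reaches half of its change at 59% of that stretch.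

The sequence: the blind forecast that C2-H6 would change before C6-O3 along the path holds: along the path C2-H6 changes before C6-O3. The forecast that the transition state would be central holds: judged by how far the bond changes have come, the transition state is central. Concerning the shape of the path, the forecast that the path would run in two stages does not hold: the path has a single stage.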